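`CC(C)[C:8](C)=[C:4]=O.CC(C)[CH:9]=[O:7]`

What does one group on C9 do to the barrier of this ring closure?

I start from the drawn reaction of the isopropyl member: `CC(C)[C:8](C)=[C:4]=O.CC(C)[CH:9]=[O:7]>>CC(C)[C@@:8]1(C)[C:4](=O)[O:7][C@@H:9]1C(C)C`. The other member keeps `CC(C)[C:8](C)=[C:4]=O` and takes `COC(=O)[CH:9]=[O:7]` as its partner. That is the one change: the isopropyl group on C9 becomes a methoxycarbonyl group. I check the rest of the drawing, and everything else stays the same.

Now I read the bonds. C8 carries a methyl group and an isopropyl group, and it keeps both. C8-C9 is a new bond. C4-O7 is a new bond. C8-C4 drops to a single bond. C9-O7 drops to a single bond. C4 keeps its outer oxygen as a carbonyl group. The atoms C8, C4, O7 and C9 end up in one ring. The product has a four-membered ring.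

Where does the change sit? It sits directly on C9, an atom that gains a bond. I commit to that placing. Two questions are open now. Does the barrier move, and in which direction? And what happens to each new bond at the transition state?

Energies come next. Unless something else is named, an energy here is an electronic energy at ωB97M-V/def2-TZVP on geometries from B3LYP-D3(BJ)/def2-SVP in the gas phase, and a barrier is counted from the separated molecules.

Now the barrier itself. From the isopropyl member to the methoxycarbonyl member the barrier in electronic energy above the separated molecules at ωB97M-V/def2-TZVP//B3LYP-D3(BJ)/def2-SVP in the gas phase goes down by 3.5 kcal/mol, from 24.7 kcal/mol to 21.2 kcal/mol. I take a second reading of the same pair. The barrier in electronic energy above the separated molecules at B3LYP-D3(BJ)/def2-SVP in the gas phase for the isopropyl member, 21.4 kcal/mol, is higher than that for the methoxycarbonyl member, 17.2 kcal/mol.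

I turn to the two transition states and set them side by side. Bonds need a measure. By bond order is meant the Wiberg bond order in the IAO basis, at B3LYP-D3(BJ)/def2-SVP. I place both members on the path. The transition state is early in both members.

The change stands on C9. The bond to ask about now is C8-C9, the new bond at that atom. How long is it in each optimised structure? C8-C9 at the transition state of the methoxycarbonyl member, 2.13 Å, is shorter than that bond at the transition state of the isopropyl member, 2.31 Å. How far has it come? The share of its change in bond order that C8-C9 has made at the transition state of the isopropyl member, 32%, is smaller than that at the transition state of the methoxycarbonyl member, 39%.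

I move across the ring to the other new bond. It joins O7 to C4, and the varied group stands on the neighbour of O7. How long is C4-O7 in each structure? C4-O7 at the transition state of the isopropyl member, 1.86 Å, is shorter than that bond at the transition state of the methoxycarbonyl member, 2.02 Å. How far has this one come? The share of its change in bond order that C4-O7 has made at the transition state of the methoxycarbonyl member, 27%, is smaller than that at the transition state of the isopropyl member, 37%.

Where does each step end once the ring is closed? The reaction energy in electronic energy between the separate, relaxed molecules of the two sides at ωB97M-V/def2-TZVP//B3LYP-D3(BJ)/def2-SVP in the gas phase for the methoxycarbonyl member, -41.4 kcal/mol, is lower than that for the isopropyl member, -36.5 kcal/mol.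

One question remains for this pair. Does the C4-O7 distance at the transition state go along with the barrier?

In this pair the lower barrier in electronic energy above the separated molecules at ωB97M-V/def2-TZVP//B3LYP-D3(BJ)/def2-SVP in the gas phase goes with the longer C4-O7 distance at the transition state.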